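My notes give several numbers for the barrier of this one saddle point, so which one is the barrier?

Start with the step as drawn, `C[C:3](=[O:2])[O:8][CH2:7][C@H:5](C)C(F)(F)F>>C[C:3]([OH:2])=[O:8].C[C:5](C(F)(F)F)=[CH2:7]`, and look at the groups around the reacting atoms. C5 carries H5, a methyl group and a trifluoromethyl group. Its neighbour C7 is a methylene carbon bonded to O8, the ester oxygen. O8 leads to C3, which carries a methyl group and the carbonyl oxygen O2.

The step drawn here, read from left to right, is an ester pyrolysis (syn elimination of an acid from a carboxylic or carbonic ester).

Reading across the arrow, H5-C5 and C7-O8 break and H5-O2 forms. C5-C7 rises to a double bond, O8-C3 rises to a double bond, and C3-O2 drops to a single bond. At the transition state the reacting atoms form a ring of six atoms.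

Now to your question. How high is the saddle point, and from what zero is it counted? What happens to the number when the energy method is changed on the same geometries? How does a surrounding continuum move it?

We need a convention before any energy: what follows is electronic energy at ωB97M-V/def2-TZVP on geometries from B3LYP-D3(BJ)/def2-SVP in the gas phase wherever nothing else is named, with each barrier counted from the reactant at its lowest located minimum. The left side of the arrow holds a single molecule, so the count starts from that molecule. Counted this way, the calculation arrives at a 51.2 kcal/mol barrier in electronic energy above the reactant at its lowest located minimum at ωB97M-V/def2-TZVP//B3LYP-D3(BJ)/def2-SVP in the gas phase. The minimum at the reactant end of the path is a starting point of its own, and from there the saddle point stands at a 51.2 kcal/mol barrier in electronic energy above the minimum at the reactant end of the path at ωB97M-V/def2-TZVP//B3LYP-D3(BJ)/def2-SVP in the gas phase.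

Next, hold the structures still and vary the method: the barrier in electronic energy above the reactant at its lowest located minimum in the gas phase, always with the saddle point and the minima on both sides as optimised at B3LYP-D3(BJ)/def2-SVP, comes to 47.7 kcal/mol at B3LYP-D3(BJ)/def2-SVP, 50.3 kcal/mol at B3LYP/6-31G(d), 46.6 kcal/mol at B3LYP-D3(BJ)/def2-TZVP, 53.7 kcal/mol at M06-2X/6-311+G(d,p) and 51.2 kcal/mol at ωB97M-V/def2-TZVP. Two of these entries can also be read as shifts. Set against B3LYP-D3(BJ)/def2-SVP, B3LYP/6-31G(d)//B3LYP-D3(BJ)/def2-SVP raises the barrier, counted from the reactant at its lowest located minimum, by 2.6 kcal/mol, both in electronic energy in the gas phase. In the same way, set against B3LYP-D3(BJ)/def2-SVP, M06-2X/6-311+G(d,p)//B3LYP-D3(BJ)/def2-SVP raises the barrier, counted from the reactant at its lowest located minimum, by 6.0 kcal/mol, both in electronic energy in the gas phase.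

Solvent models are the last thing to vary. Going from the gas phase to a conductor-like polarizable continuum model of acetonitrile at B3LYP-D3(BJ)/def2-SVP, in electronic energy, moves the barrier, counted from the reactant at its lowest located minimum, by 0.0 kcal/mol, which counts as about the same, and going from the gas phase to the SMD (solvation model based on density) continuum model of acetonitrile at B3LYP-D3(BJ)/def2-SVP, in electronic energy, moves the barrier, counted from the reactant at its lowest located minimum, by 0.2 kcal/mol, which counts as about the same. Likewise, going from the gas phase to a conductor-like polarizable continuum model of toluene at B3LYP-D3(BJ)/def2-SVP, in electronic energy, moves the barrier, counted from the reactant at its lowest located minimum, by 0.0 kcal/mol, which counts as about the same, and going from the gas phase to the SMD (solvation model based on density) continuum model of toluene at B3LYP-D3(BJ)/def2-SVP, in electronic energy, moves the barrier, counted from the reactant at its lowest located minimum, by 0.2 kcal/mol, which counts as about the same.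

Finally, look at where the step leads. The path has a reaction energy in electronic energy between the minima at the two ends of the path at B3LYP-D3(BJ)/def2-SVP in the gas phase that comes to 12.9 kcal/mol. It also has a reaction energy in electronic energy between the minima at the two ends of the path at ωB97M-V/def2-TZVP//B3LYP-D3(BJ)/def2-SVP in the gas phase that comes to 12.5 kcal/mol.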